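In the reaction `CO[C@H:8]([CH:5]=[CH2:4])[CH2:6][C:3](Cl)=[CH2:7]>>CO/[CH:8]=[CH:5]\[CH2:4][CH2:7][C:3](Cl)=[CH2:6]`, a methoxy group sits on C8 and a chlorine on C3. C8 also bears an alkene, with C5 double-bonded to the methylene end C4. C6 is a methylene group between C8 and C3, and C3 is double-bonded to the methylene end C7.

What changes in the bonds? C4-C7 forms and C8-C6 breaks. C5-C8 rises to a double bond, and C6-C3 rises to a double bond. C4-C5 drops to a single bond, and C3-C7 drops to a single bond. At the transition state the reacting atoms form a ring of six atoms, in a boat shape. As drawn, from left to right, this step is a Cope rearrangement.

What should the structures lead one to expect? The forecaster reasoned that the boat should cost energy. It thought that the ends of the two allyl pieces would approach each other and that their filled orbitals would repel, but it misplaced the boat's extra contact, which is between the central carbons, C3 and C5. It reasoned that the methoxy group on C8 would weaken the breaking bond and lower the barrier. The chlorine on C3 was thought to be close to a spectator. The forecaster expected a barrier somewhat below that of an unsubstituted boat. It reasoned that the methoxy group would gain enol-ether stabilization in the product. It expected the new internal oxygen-bearing alkene to pull the reaction downhill. It thought that the cis arrangement would cost a little.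

How high is the barrier? Unless the sentence names something else, read every energy as electronic energy at ωB97M-V/def2-TZVP on geometries from B3LYP-D3(BJ)/def2-SVP in the gas phase and every barrier as measured from the reactant at its lowest located minimum. The calculation gives a barrier that comes to 44.0 kcal/mol in electronic energy above the reactant at its lowest located minimum at ωB97M-V/def2-TZVP//B3LYP-D3(BJ)/def2-SVP in the gas phase. The blind forecast of 35.0 kcal/mol for the barrier in electronic energy above the reactant at its lowest located minimum at ωB97M-V/def2-TZVP//B3LYP-D3(BJ)/def2-SVP in the gas phase was 9.0 kcal/mol too low.

From where else can the count begin? The minimum at the reactant end of the path is a starting point of its own. The same saddle point has a barrier that comes to 41.0 kcal/mol in electronic energy above the minimum at the reactant end of the path at ωB97M-V/def2-TZVP//B3LYP-D3(BJ)/def2-SVP in the gas phase.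

What does the level of theory do to the number? Level after level on the same structures (the saddle point and the minima on both sides, from B3LYP-D3(BJ)/def2-SVP), the barrier in electronic energy above the reactant at its lowest located minimum in the gas phase reads 36.5 kcal/mol at B3LYP-D3(BJ)/def2-SVP, 39.3 kcal/mol at B3LYP/6-31G(d), 41.5 kcal/mol at M06-2X/6-311+G(d,p) and 44.0 kcal/mol at ωB97M-V/def2-TZVP. The geometries have a level of their own, and the shifts are counted against it. Going from B3LYP-D3(BJ)/def2-SVP to B3LYP/6-31G(d)//B3LYP-D3(BJ)/def2-SVP, in electronic energy in the gas phase, raises the barrier, counted from the reactant at its lowest located minimum, by 2.8 kcal/mol. Likewise, going from B3LYP-D3(BJ)/def2-SVP to M06-2X/6-311+G(d,p)//B3LYP-D3(BJ)/def2-SVP, in electronic energy in the gas phase, raises the barrier, counted from the reactant at its lowest located minimum, by 5.0 kcal/mol.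

Where does the step lead? The step shows a -4.1 kcal/mol reaction energy in electronic energy between the minima at the two ends of the path at ωB97M-V/def2-TZVP//B3LYP-D3(BJ)/def2-SVP in the gas phase. The calculation also records a -5.3 kcal/mol reaction energy in electronic energy between the minima at the two ends of the path at B3LYP-D3(BJ)/def2-SVP in the gas phase. The step ends with a -1.9 kcal/mol reaction energy in electronic energy between the reactant and the product, each at its lowest located minimum at ωB97M-V/def2-TZVP//B3LYP-D3(BJ)/def2-SVP in the gas phase. The blind forecast of -7.0 kcal/mol for the reaction energy in electronic energy between the reactant and the product, each at its lowest located minimum at ωB97M-V/def2-TZVP//B3LYP-D3(BJ)/def2-SVP in the gas phase was 5.1 kcal/mol too low.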